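Notes to self, reading the drawing first: `CC(C)(OC(F)(F)F)[CH:2]=[O+:4][BH3-:6]>>CC(C)(OC(F)(F)F)[CH2:2][O:4][BH2:6]`. C2 is a formyl carbon. It carries one hydrogen, is double-bonded to O4, and its other neighbour is a saturated quaternary carbon bearing two methyl groups and a trifluoromethoxy group, attached through that group's oxygen. O4 is the carbonyl oxygen of this aldehyde; it has a formal positive charge and is bonded to B6. B6 is the boron of a borane unit, with three hydrogens, one of them named H6, and a formal negative charge. The reactant is a single molecule: an aldehyde with borane held on its carbonyl oxygen. The hydrogen that moves starts on boron, and boron sits two bonds from C2 by way of O4. H6 shifts from boron to carbon: B6-H6 breaks, H6-C2 forms in the same step, and C2-O4 drops to a single bond. What is new in the product is a methylene carbon at C2 with two hydrogens, a neutral oxygen at O4 singly bonded to C2, and a neutral boron at B6 with two hydrogens left: an alkoxyborane.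

Of this reaction's class 44 reactions are computed by us and summarised on a card (the numbers of one class's reactions, counted together); each is, as drawn, a hydride shift from boron to carbon in the Lewis adduct of a borane and a carbonyl compound; without exception they start from the adduct of formaldehyde, an aldehyde whose formyl group stands on a saturated carbon, methyl glyoxylate, or a ketone, and borane or dimethylborane, and have their barrier counted from that adduct, not from the free reactants. Energies are electronic energies at ωB97M-V/def2-TZVP//B3LYP-D3(BJ)/def2-SVP in the gas phase; a barrier counts from the minimum at the reactant end of the path. Eight of ten barriers of the card lie between 11.0 kcal/mol and 14.8 kcal/mol; the median is 13.2 kcal/mol. For a member left out, the estimate by the others' median lies 1.1 kcal/mol from its calculated barrier on the mean; it comes within two kcal/mol for 82% of the members. For this reaction, left out of the count, the card says 13.2 kcal/mol. For this reaction the calculation gives a barrier of 12.4 kcal/mol. That lies inside the span of the card's middle eight tenths. At 0.8 kcal/mol too high, the estimate's miss is smaller than the card's mean error of 1.1 kcal/mol. At the saddle point, in eight of ten of the card's reactions H6-C2 measures between 1.95 Å and 2.12 Å; the card's estimate is 2.06 Å, the calculated length 2.10 Å; in eight of ten of the card's reactions B6-H6 measures between 1.24 Å and 1.26 Å; the card's estimate is 1.24 Å, the calculated length 1.24 Å.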